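The reactant `COC[C:3]1=[CH:5][C:7](=O)[C@H:4]1F` is a four-membered ring with a carbonyl group in it. C7 carries the carbonyl oxygen. Its two ring neighbours are C5, which bears one hydrogen, and C4, the saturated carbon, which bears the fluorine and one hydrogen. C3 stands between C4 and C5 and bears the methoxymethyl group, and C3 and C5 share the double bond of the ring. The step is drawn as `COC[C:3]1=[CH:5][C:7](=O)[C@H:4]1F>>COC/[C:3]([CH:5]=[C:7]=O)=[CH:4]/F`. The step drawn here, read from left to right, is an electrocyclic ring opening of a cyclobutenone to a vinylketene.

Comparing the two sides of the drawing gives the bond changes. C7-C4 breaks, and it is the only bond that does. C3-C4 rises to a double bond, C5-C3 drops to a single bond, and C7-C5 rises to a double bond. On the right-hand side the ring is gone. C3 still bears the methoxymethyl group, C4 keeps the fluorine, and C7 keeps its oxygen as the end of the ketene.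

From these structures the forecaster reasoned that the two ends of the breaking bond would twist in the same sense. It pictured one concerted passage through a single transition state, with no intermediate on the path. The forecaster inferred that the fluorine on C4 would rotate inward during the opening. It reasoned that the lone pairs of the fluorine would repel the electron density building up along the breaking bond, so that this inward motion would be costly. The carbonyl at C7 should ease the opening because a ketene develops, and the forecaster thought that the inward fluorine would more than undo that help. The height of the barrier was thus expected to be set by the fluorine. The forecaster assumed an overall change close to thermoneutral and slightly uphill, and it concluded that the transition state should be central, with the breaking bond near the middle of its extension.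

The level is B3LYP-D3(BJ)/def2-SVP in the gas phase and the energies are given in electronic energy, unless something else is named; a barrier is counted from the minimum at the reactant end of the path. By bond order is meant the Wiberg bond order in the IAO basis. The bond to watch along the path is C7-C4, which joins the carbonyl carbon to the fluorine-bearing carbon. What do its length and the energy look like near the start of the stretch in which the bonds change? 4% into the stretch of the path in which the bonds change, the electronic energy at B3LYP-D3(BJ)/def2-SVP in the gas phase stands at 12.7 kcal/mol above the minimum at the reactant end of the path; C7-C4 is 1.68 Å long (bond order 0.83).

Where does the transition state lie? The transition state comes at 55% of the stretch of the path in which the bonds change. The climb to that point comes out as a barrier of 33.5 kcal/mol in electronic energy above the minimum at the reactant end of the path at B3LYP-D3(BJ)/def2-SVP in the gas phase. Beside it stands a barrier of 36.6 kcal/mol in electronic energy above the minimum at the reactant end of the path at ωB97M-V/def2-TZVP//B3LYP-D3(BJ)/def2-SVP in the gas phase. The blind forecast of 36.0 kcal/mol for the barrier in electronic energy above the minimum at the reactant end of the path at B3LYP-D3(BJ)/def2-SVP in the gas phase was 2.5 kcal/mol too high.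

The breaking bond has its own mark on the same scale: C7-C4 reaches half of its change at 49% of the stretch of the path in which the bonds change. Concerning the position of the saddle point, the blind forecast that the transition state would be central holds: judged by how far the bond changes have come, the transition state is central. The forecast that the path would run in one stage holds: along the path the bonds change in one stage.

What remains to look at is the product side of the saddle point, with the same bond C7-C4 and the energy at the last point of the stretch. 94% into the stretch of the path in which the bonds change, the electronic energy at B3LYP-D3(BJ)/def2-SVP in the gas phase stands at 21.3 kcal/mol above the minimum at the reactant end of the path; C7-C4 is 2.46 Å long (bond order 0.12). The point at 94% of that stretch is not the path's end: its energy stands 26.6 kcal/mol above the minimum at the product end of the path. The calculation gives a reaction energy in electronic energy between the minima at the two ends of the path at B3LYP-D3(BJ)/def2-SVP in the gas phase that comes to -5.3 kcal/mol. The forecast of a slightly uphill overall change does not hold at this level: the step is downhill.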